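`CC(=O)O/[CH:9]=[CH:2]/[CH:1]=[CH2:3].O=C/[CH:6]=[CH:7]/Cl`

Let us start with the bonds. C3-C7 forms and C9-C6 forms, one at each end of the diene. Within the diene, C3-C1 drops to a single bond and C2-C9 drops to a single bond, while C1-C2 rises to a double bond. In the other partner, C7-C6 drops to a single bond.

We draw the diene as `CC(=O)O/[CH:9]=[CH:2]/[CH:1]=[CH2:3]`, with the acetoxy group on C9 and an unsubstituted methylene end at C3. The partner is `O=C/[CH:6]=[CH:7]/Cl`, with the aldehyde group on C6 and the chlorine on C7. So the acetoxy-bearing carbon joins the aldehyde-bearing carbon, and the methylene end joins the chlorine-bearing carbon. The result is `CC(=O)O[C@H]1C=CC[C@@H](Cl)[C@@H]1C=O`, a cyclohexene with three stereocentres in a row.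

At the saddle point the reacting atoms form a ring of six atoms, the diene is s-cis, and the approach is exo.

Now we need a convention for the energies: the level is B3LYP-D3(BJ)/def2-SVP in the gas phase and the energies are given in electronic energy, unless something else is named; a barrier is counted from the separated molecules. The saddle point and the minima on both sides are optimised there, and the two other levels are single points on those structures.

What is open for us? How high is the barrier, and how does the number differ when we take another level? What does the reaction energy come to at each of them?

We take the shifts ahead of the absolute values. In the calculation, going from B3LYP-D3(BJ)/def2-SVP to M06-2X/6-311+G(d,p)//B3LYP-D3(BJ)/def2-SVP, in electronic energy in the gas phase, raises the barrier, counted from the separated molecules, by 4.2 kcal/mol. For the remaining level, going from B3LYP-D3(BJ)/def2-SVP to ωB97X-D/6-311+G(d,p)//B3LYP-D3(BJ)/def2-SVP, in electronic energy in the gas phase, raises the barrier, counted from the separated molecules, by 6.6 kcal/mol.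

Next the barriers themselves, in the same sequence of levels: with the saddle point and the minima on both sides kept as optimised at B3LYP-D3(BJ)/def2-SVP, the barrier in electronic energy above the separated molecules in the gas phase comes to 9.7 kcal/mol at B3LYP-D3(BJ)/def2-SVP, 14.0 kcal/mol at M06-2X/6-311+G(d,p) and 16.4 kcal/mol at ωB97X-D/6-311+G(d,p).

That leaves the energy of the whole step. At the geometry's own level we find a reaction energy of -43.5 kcal/mol in electronic energy between the separate, relaxed molecules of the two sides at B3LYP-D3(BJ)/def2-SVP in the gas phase. The computed value on the second line of our board is a reaction energy of -46.6 kcal/mol in electronic energy between the separate, relaxed molecules of the two sides at M06-2X/6-311+G(d,p)//B3LYP-D3(BJ)/def2-SVP in the gas phase. On the third line we write a reaction energy of -46.2 kcal/mol in electronic energy between the separate, relaxed molecules of the two sides at ωB97X-D/6-311+G(d,p)//B3LYP-D3(BJ)/def2-SVP in the gas phase.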